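I start with the drawing: `CC(C)(c1ccc(F)cc1)[C:8]#[CH:3].Cl[B:6](Cl)[Cl:2]>>CC(C)(c1ccc(F)cc1)/[C:8](=[CH:3]/[B:6](Cl)Cl)[Cl:2]`. C8 is the inner alkyne carbon. It carries a quaternary carbon with two methyl groups and a fluorophenyl ring. C3 is the terminal alkyne carbon, and it carries one hydrogen. B6 carries three chlorines, and Cl2 is one of them. Partner A is `[CH:3]#[C:8]C(C)(C)c1ccc(F)cc1`, which bears C3 and C8, and partner B is `Cl[B:6](Cl)[Cl:2]`, which bears Cl2 and B6. The step drawn here, read from left to right, is a haloboration of an alkyne, boron and the halogen adding to one side over four centres.

Now I list the changes. C3-B6 forms. C8-Cl2 forms. B6-Cl2 breaks. That makes two new bonds and one lost, and the triple bond C3-C8 ends as a double bond. Three questions are open. How far has each bond travelled at the saddle point? Which new bond has come further? Which partner gives electrons?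

I take the geometry next. The optimised saddle point has 1.66 Å for C3-B6 and 2.52 Å for C8-Cl2 and 1.94 Å for B6-Cl2 at the transition state. The reactant end of the path has B6-Cl2 at 1.75 Å at the reactant end of the path. The product end has C3-B6 at 1.54 Å at the product end of the path and C8-Cl2 at 1.75 Å.

Lengths alone give me no percentages, so I turn to bond orders. The bond orders are of Wiberg's kind, in the IAO basis and the charges are IAO charges, at B3LYP-D3(BJ)/def2-SVP. C3-B6 has made 68% of its change in bond order at the transition state. C8-Cl2 has made 20% of its change in bond order. B6-Cl2 has made 35% of its change in bond order. That settles the second question: at the transition state, C8-Cl2 is less advanced than C3-B6. I also want the place on the path. On average the three forming and breaking bonds stand at 41% of their change in bond order at the transition state, and the transition state is central.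

Now the electrons. Which frontier pair lies closer? The gap from the HOMO of partner B to the LUMO of partner A at B3LYP-D3(BJ)/def2-SVP, 8.0 eV, is larger than the gap from the HOMO of partner A to the LUMO of partner B at B3LYP-D3(BJ)/def2-SVP, 5.2 eV. I follow the charge on the atoms of the new chlorine bond. The reactant end of the path has C8 with a charge of -0.03 e at the reactant end of the path and Cl2 with a charge of -0.03 e. The saddle point has C8 with a charge of 0.22 e at the transition state and Cl2 with a charge of -0.18 e.

Only now do I ask for energies. Here the level is ωB97M-V/def2-TZVP//B3LYP-D3(BJ)/def2-SVP in the gas phase, energies are told in electronic energy and a barrier is measured from the complex of the two partners, save where something else is named. How high is the pass? The climb comes out as a barrier that comes to 15.5 kcal/mol above the complex of the two partners, in electronic energy at ωB97M-V/def2-TZVP//B3LYP-D3(BJ)/def2-SVP in the gas phase. What does bending each partner into shape cost? The electronic distortion energy of partner B at B3LYP-D3(BJ)/def2-SVP in the gas phase, 30.6 kcal/mol, is larger than that of partner A, 20.1 kcal/mol. Where does the step end? The calculation closes it with a -14.1 kcal/mol reaction energy between the minima at the two ends of the path, in electronic energy at ωB97M-V/def2-TZVP//B3LYP-D3(BJ)/def2-SVP in the gas phase.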